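A: Take `C[Si](C)(C)O[C:9]#[C:4][CH2:3][O:8][CH:5]=[CH2:1]`. C9 is an alkyne carbon that bears the trimethylsiloxy group. Its triple-bond partner C4 is joined to the methylene C3, and C3 hangs on the ether oxygen O8. On the other side of O8 sits an unsubstituted vinyl group, C5 and then the terminal methylene C1.

B: And the product?

A: `C[Si](C)(C)O[C:9]([CH2:1][CH:5]=[O:8])=[C:4]=[CH2:3]`. C1-C9 forms and O8-C3 breaks. As drawn, C5-O8 rises to a double bond and C3-C4 rises to a double bond. C1-C5 drops to a single bond, and the triple bond becomes one arm of an allene. The reacting atoms form a ring of six atoms at the transition state.

B: What would somebody say who had only these drawings?

A: The forecaster pictured a pericyclic shift through one cyclic saddle point, so it expected no intermediate and no second stage. The forecaster reasoned that the siloxy oxygen would support positive charge on the C9, C4, C3 fragment as the carbon-oxygen bond loosens, so the cleavage should run ahead of the carbon-carbon bond making. The forecaster thought that the same donation would make C9 a poorer partner for C1, and that the plain vinyl ether would offer no help. It reasoned that a linear alkyne should pay a price to reach the ring, so the barrier was expected above that of the simplest allyl vinyl ether. The forecaster judged that the heat released would not suffice to shift the saddle point, so it expected a midway transition state.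

B: Before any number, which conventions apply?

A: For the energetics, energies are given in electronic energy at B3LYP-D3(BJ)/def2-SVP in the gas phase, unless something else is named, and a barrier is counted from the minimum at the reactant end of the path. For the electronic descriptors, the charges are IAO charges and the bond orders are of Wiberg's kind, in the IAO basis.

B: Then walk the path. Where do C1 and C9 stand, and what of the ether bond at C3, on the way up?

A: In the calculation, at 25% of the stretch of the path in which the bonds change the electronic energy at B3LYP-D3(BJ)/def2-SVP in the gas phase is 24.3 kcal/mol above the minimum at the reactant end of the path, with C1-C9 at 2.27 Å (bond order 0.19), O8-C3 at 1.64 Å (0.70).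

B: Now look at the same two contacts beyond the top.

A: There, at 50% of that stretch the energy is 23.9 kcal/mol, with C1-C9 at 2.02 Å (bond order 0.51), O8-C3 at 1.91 Å (0.35).

B: How high is the top itself?

A: The path's summit amounts to a 26.8 kcal/mol barrier in electronic energy above the minimum at the reactant end of the path at B3LYP-D3(BJ)/def2-SVP in the gas phase. A single-point refinement on the same geometries yields a 30.5 kcal/mol barrier in electronic energy above the minimum at the reactant end of the path at ωB97M-V/def2-TZVP//B3LYP-D3(BJ)/def2-SVP in the gas phase.

B: So, on the height?

A: The blind forecast of 31.0 kcal/mol for the barrier in electronic energy above the minimum at the reactant end of the path at B3LYP-D3(BJ)/def2-SVP in the gas phase came out 4.2 kcal/mol too high.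

B: How many stages does the profile have?

A: On that count, the blind forecast that the path would run in one stage holds: the path has a single stage.

B: Where along the bond changes does the saddle point sit?

A: Regarding its location, the forecast that the transition state would be central does not hold: judged by how far the bond changes have come, the transition state is early.

B: Which of the two sigma bonds moves ahead of the other?

A: As to the sequence, the forecast that O8-C3 would change before C1-C9 along the path has the numbers leaning its way: they put O8-C3 ahead, though not by enough on every measure for a firm call.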